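At the reactant end of the path two molecules stand as drawn: `CC(C)/[CH:3]=[S+:4]/[O-:1]` and `CCC[C:2]#[C:8]C`. In the sulfine, C3 carries an isopropyl group and one hydrogen and is double-bonded to S4. S4 bears the formal positive charge and is singly bonded to O1, which bears the formal negative charge. In the alkyne, C2 and C8 share the triple bond; C2 carries a propyl group and C8 a methyl group.

The product as drawn is `CCC[C:2]1=[C:8](C)[C@H:3](C(C)C)[S:4][O:1]1`. Its ring holds five atoms, O1, C2, C8, C3 and S4, and it bears no formal charges. C2 and C8 are joined by a double bond there, and C3 carries its hydrogen, the isopropyl group, C8 and S4.

Two bonds form in this step, C3-C8 and O1-C2. C3-C8 joins the carbon of the sulfine to the alkyne carbon with the methyl group, and O1-C2 joins the oxygen to the alkyne carbon with the propyl group. C3-S4 drops to a single bond, and C8-C2 drops to a double bond. The step drawn here, read from left to right, is a 1,3-dipolar cycloaddition of a sulfine (a thiocarbonyl oxide) to an alkyne.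

Three matters stand open from these structures alone: the place of the transition state, its height, and the state of the two new bonds along the path. Two conventions apply to all the numbers that answer them. What follows is electronic energy at B3LYP-D3(BJ)/def2-SVP in the gas phase wherever nothing else is named, with each barrier counted from the complex of the two partners. Bond orders are Wiberg bond orders in the IAO basis.

Where does the transition state lie? The transition state lies at 38% of the stretch of the path in which the bonds change. Judged by how far the bond changes have come, the transition state is early.

How high is the climb to that saddle point? The calculation gives a barrier of 20.7 kcal/mol in electronic energy above the complex of the two partners at B3LYP-D3(BJ)/def2-SVP in the gas phase, next to a barrier of 27.2 kcal/mol in electronic energy above the complex of the two partners at ωB97M-V/def2-TZVP//B3LYP-D3(BJ)/def2-SVP in the gas phase.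

Along the path the bonds change in one stage. The atoms to look at now are the two pairs being joined, C3 with C8 and O1 with C2.

How far have these two bonds come beyond the transition state? At 51% of the stretch of the path in which the bonds change the electronic energy at B3LYP-D3(BJ)/def2-SVP in the gas phase is 18.0 kcal/mol above the complex of the two partners, with C3-C8 at 2.07 Å (bond order 0.54), O1-C2 at 2.05 Å (0.44).

The same two pairs, C3 with C8 and O1 with C2, are the ones to read again at the last point of the stretch taken here.

At 98% of that stretch the energy is -31.7 kcal/mol, with C3-C8 at 1.59 Å (bond order 0.96), O1-C2 at 1.44 Å (0.98). The point at 98% of that stretch is not the path's end: its energy stands 24.6 kcal/mol above the minimum at the product end of the path. The step as a whole comes out with a reaction energy of -56.3 kcal/mol in electronic energy between the minima at the two ends of the path at B3LYP-D3(BJ)/def2-SVP in the gas phase. A basis as small as def2-SVP describes oxidised sulfur poorly. With the geometries unchanged, a better level, ωB97M-V/def2-TZVP, gives this step a reaction energy of -48.0 kcal/mol.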